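`C[C:2](=O)[NH:8]N[CH:9]=[O:6]`

Start with what sits at the reacting atoms. N8 is a nitrogen bearing one hydrogen, the carbonyl carbon C2 of an acetyl group, and a second nitrogen. That second nitrogen carries no label and has one hydrogen of its own. C9 is the carbon of a formyl group: it bears one hydrogen, a double bond to O6, and the second nitrogen. C2 bears a methyl group, its own carbonyl oxygen, and N8. The reactant is an open chain, a hydrazine with an acetyl group on one nitrogen and a formyl group on the other. The step as drawn is `C[C:2](=O)[NH:8]N[CH:9]=[O:6]>>C[C:2](=O)[O:6][CH:9]1N[NH:8]1`. Its class: steps of two public data sets, computed anew, in which bonds between the same elements form, break and change their order in the same pattern.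

Reading across the arrow, the acetyl group moves from nitrogen to the formyl oxygen. N8-C2 breaks, and C2-O6 forms. N8-C9 forms as well, joining the acetyl-free nitrogen N8 to the formyl carbon. C9-O6 drops to a single bond. Two bonds form and one breaks in this single step, and the formyl double bond is the remaining change. The bond between the two nitrogens stays in place, as does the bond from C9 to the second nitrogen. The methyl group and the carbonyl oxygen on C2 also stay where they are. At the saddle point, N8, C2, O6 and C9 form a ring of four atoms. The product `C[C:2](=O)[O:6][CH:9]1N[NH:8]1` has a new three-membered ring made of C9 and the two nitrogens, a diaziridine, and a new ester link through O6. C9 now bears one hydrogen, O6 and both ring nitrogens, and N8 bears its hydrogen and two ring bonds.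

On geometries from B3LYP-D3(BJ)/def2-SVP throughout: electronic energies in the gas phase, with barriers from the minimum at the reactant end of the path. This step's barrier is 76.5 kcal/mol at B3LYP/def2-SVP and 76.2 kcal/mol at B3LYP-D3(BJ)/def2-SVP: it moves by -0.3 kcal/mol. The 96 steps of its class computed alike show -0.3 kcal/mol in the median for that change, eight of ten between -1.0 kcal/mol and +0.2 kcal/mol: this step lies inside that span. Between B3LYP/def2-SVP and B3LYP-D3(BJ)/def2-SVP the class's median move is small, -0.3 kcal/mol: on a next step of this class computed alike it is the allowance that counts: 0.7 kcal/mol around the barrier at B3LYP/def2-SVP with the median added, as in eight of ten or more of these steps. On this step itself 76.5 kcal/mol with the median added gives 76.2 kcal/mol, 0.0 kcal/mol from the 76.2 kcal/mol at B3LYP-D3(BJ)/def2-SVP: within that allowance; taken as it is, the barrier at B3LYP/def2-SVP misses that at B3LYP-D3(BJ)/def2-SVP by 0.3 kcal/mol; this step is itself among the 96 steps counted.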